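`C[C:5]1=[N+:1]([O-:9])CCC1.c1cc(C[C:4]#[CH:7])co1`

What changes in this cycloaddition when one group on the alkyne partner is swapped for another?

Start with the position itself. In each alkyne, C4 carries a methylene, and the group on that methylene is what varies: 3-furyl in `C#CCc1ccoc1`, methoxymethyl in `C#CCCOC`, oxazol-2-yl in `C#CCc1ncco1` and methoxycarbonyloxy in `C#CCOC(=O)OC`. The other partner stays the same throughout: `C[C:5]1=[N+:1]([O-:9])CCC1`, a five-membered ring with a methyl group on C5. Its N1 carries the positive formal charge and its O9 the negative one.

Now look at one member drawn with its labels: `C[C:5]1=[N+:1]([O-:9])CCC1.c1cc(C[C:4]#[CH:7])co1>>C[C@@:5]12CCC[N:1]1[O:9][C:4](Cc1ccoc1)=[CH:7]2`. The labels mean the same in all four members. Two new bonds form, C5-C7 and O9-C4. As drawn, C5-N1 drops to a single bond, and the triple bond C7-C4 becomes a double bond. At the transition state the reacting atoms form a ring of five atoms. In each product, the new ring shares N1 and C5 with the ring that was already there.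

Where does the variation sit? The varied group stands on the methylene bonded to C4, outside the ring that closes. C7 carries only a hydrogen in all four alkynes.

We can sort the members as drawn. In the 3-furyl and oxazol-2-yl members, the methylene is bonded to a carbon of a five-membered ring. The furan ring holds one oxygen, and the oxazole ring holds an oxygen and a nitrogen, with the attached carbon between them. In the methoxymethyl member, the methylene is bonded to a second methylene, which carries the ether oxygen. In the methoxycarbonyloxy member, the methylene is bonded directly to an oxygen, and that oxygen leads on to a carbonyl carbon. So three members attach through carbon and one through oxygen.

That leaves some open questions. How high is each barrier? What happens to the reaction energy from member to member? How far along is the transition state, and how evenly do the two new bonds grow?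

Before any energy, the convention: the level is ωB97M-V/def2-TZVP//B3LYP-D3(BJ)/def2-SVP in the gas phase, the energies are given in electronic energy and a barrier is counted from the separated molecules, unless something else is named.

Take the first pair: the barrier in electronic energy above the separated molecules at ωB97M-V/def2-TZVP//B3LYP-D3(BJ)/def2-SVP in the gas phase for the 3-furyl member, 12.6 kcal/mol, and that for the methoxymethyl member, 13.6 kcal/mol, are about the same. For the second pair, the barrier in electronic energy above the separated molecules at ωB97M-V/def2-TZVP//B3LYP-D3(BJ)/def2-SVP in the gas phase for the oxazol-2-yl member, 11.6 kcal/mol, is higher than that for the methoxycarbonyloxy member, 10.5 kcal/mol. Across all four, the calculation finds a range of 3.1 kcal/mol between the lowest and the highest value of the barrier in electronic energy above the separated molecules at ωB97M-V/def2-TZVP//B3LYP-D3(BJ)/def2-SVP in the gas phase in the series.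

Now set the reaction energies beside those barriers. In rising order of the reaction energy in electronic energy between the separate, relaxed molecules of the two sides at ωB97M-V/def2-TZVP//B3LYP-D3(BJ)/def2-SVP in the gas phase: the methoxycarbonyloxy member, -50.5 kcal/mol, and the oxazol-2-yl member, -50.4 kcal/mol, and the 3-furyl member, -50.0 kcal/mol, about the same; the methoxymethyl member, -47.9 kcal/mol.

Next, the transition states themselves. Here bond orders are Wiberg bond orders in the IAO basis, at B3LYP-D3(BJ)/def2-SVP. The transition state is early in all four members. Take the 3-furyl case as an example: C5-C7 has covered 36% of the way to its product bond order at the transition state of the 3-furyl member, and O9-C4 has covered 28% of the way to its product bond order.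

What are the distances in one of the forming bonds? The optimised structures have an O9-C4 distance of 2.14 Å at the transition state of the 3-furyl member and an O9-C4 distance of 2.12 Å at the transition state of the methoxymethyl member. The remaining two have an O9-C4 distance of 2.10 Å at the transition state of the oxazol-2-yl member and an O9-C4 distance of 2.13 Å at the transition state of the methoxycarbonyloxy member.

Last comes the question of evenness, and its measure is the synchronicity. The calculation arrives at a synchronicity of 0.89 at the transition state of the 3-furyl member and a synchronicity of 0.90 at the transition state of the methoxymethyl member. For the remaining two there is a synchronicity of 0.92 at the transition state of the oxazol-2-yl member and a synchronicity of 0.87 at the transition state of the methoxycarbonyloxy member.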